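Here is the step as we draw it on the board: `C[CH-:1]/[NH+:2]=[C:8](/N)[C@:4]1(C)O[CH2:5]1>>C[CH:1]1[NH:2][C:8](N)=[C:4](C)O[CH2:5]1`. Let us start with what sits where. C1 carries a methyl group, one hydrogen and the formal negative charge. It is bonded to N2, which carries one hydrogen and the formal positive charge. N2 is joined to C8 by a double bond as drawn, and C8 carries an amino group. C8 is also attached to C4, which belongs to a three-membered ring of C4, C5 and an oxygen atom. C4 carries a methyl group as well, and C5 is a methylene end.

Now we look across the arrow. C1-C5 is a new bond and C5-C4 breaks, so the three-membered ring opens. C8-C4 rises to a double bond, and N2-C8 drops to a single bond. The product has a six-membered ring, and neither formal charge remains.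

We work with one set of geometries: the saddle point and the minima on both sides were optimised at B3LYP-D3(BJ)/def2-SVP, and every other level here is a single point on those geometries. How high is the barrier for this step? How far does that number differ from level to level, and what becomes of the reaction energy? The level is B3LYP-D3(BJ)/def2-SVP in the gas phase and the energies are given in electronic energy, unless something else is named; a barrier is counted from the minimum at the reactant end of the path.

For the step itself, the calculation gives a 33.2 kcal/mol barrier in electronic energy above the minimum at the reactant end of the path at B3LYP-D3(BJ)/def2-SVP in the gas phase. Beside it stands a -57.4 kcal/mol reaction energy in electronic energy between the minima at the two ends of the path at B3LYP-D3(BJ)/def2-SVP in the gas phase.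

Now for the next level on these geometries. The step then shows a 33.6 kcal/mol barrier in electronic energy above the minimum at the reactant end of the path at B3LYP/def2-SVP//B3LYP-D3(BJ)/def2-SVP in the gas phase. Its companion is a -56.7 kcal/mol reaction energy in electronic energy between the minima at the two ends of the path at B3LYP/def2-SVP//B3LYP-D3(BJ)/def2-SVP in the gas phase. At B3LYP-D3(BJ)/def2-SVP, in electronic energy, the D3(BJ) dispersion term moves the barrier, counted from the minimum at the reactant end of the path, by 0.5 kcal/mol, which counts as about the same.

Now we change functional and basis set at once. What does M06-2X/def2-TZVP make of the step? This single point yields a 33.4 kcal/mol barrier in electronic energy above the minimum at the reactant end of the path at M06-2X/def2-TZVP//B3LYP-D3(BJ)/def2-SVP in the gas phase. With it comes a -60.8 kcal/mol reaction energy in electronic energy between the minima at the two ends of the path at M06-2X/def2-TZVP//B3LYP-D3(BJ)/def2-SVP in the gas phase. Set against B3LYP-D3(BJ)/def2-SVP, M06-2X/def2-TZVP//B3LYP-D3(BJ)/def2-SVP moves the barrier, counted from the minimum at the reactant end of the path, by 0.2 kcal/mol, which counts as about the same, both in electronic energy in the gas phase.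

One level remains on the board. What do we write down for it? Our step has a 32.8 kcal/mol barrier in electronic energy above the minimum at the reactant end of the path at ωB97M-V/def2-TZVP//B3LYP-D3(BJ)/def2-SVP in the gas phase. Next to that we write a -63.5 kcal/mol reaction energy in electronic energy between the minima at the two ends of the path at ωB97M-V/def2-TZVP//B3LYP-D3(BJ)/def2-SVP in the gas phase. Set against B3LYP-D3(BJ)/def2-SVP, ωB97M-V/def2-TZVP//B3LYP-D3(BJ)/def2-SVP moves the barrier, counted from the minimum at the reactant end of the path, by 0.4 kcal/mol, which counts as about the same, both in electronic energy in the gas phase.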